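How high is the barrier when the substrate adds to the acrylonitrile, and how long is the forming bond at the transition state?

Take first what the forecaster could see and what it could not. It had the structures, the bonds that change, the level, the medium and the question asked. It had no number of the calculation. The step it looked at is this: `Clc1[c:1]2[C:4](CN(c3c(NC(Nc4sc5c(ccc(n5)Cl)n4)=O)cccc3)c2c(O)cc1)C.[CH2:3]=[CH:8]C#N>>c1(ccc(O)c2[c:1]1[C@:4](CN2c1ccccc1NC(=O)Nc1nc2ccc(nc2s1)Cl)(C)[CH2:3][CH:8]C#N)Cl`. As drawn, the step is an addition of a carbon radical to an alkene that bears an acceptor group.

Read the drawing with care. C4 carries a methyl group, sits in a ring and is bonded to the ring carbon C1. C3 is the terminal carbon of the acrylonitrile, and C8 is the carbon that bears the cyano group. C4-C3 forms, and C3-C8 becomes a single bond.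

The forecaster reasoned that the alkyl groups on C4 and the enriched ring would make C4 a fairly nucleophilic radical. It reasoned that such a radical would suit the electron-poor alkene and lower the barrier. Partial loss of benzylic delocalisation should raise the barrier, and building a quaternary centre at C4 should raise it too. It thought the chlorine beside C1 and the methyl group would add to the cost. The forecaster argued that soft modes lost at the saddle point would add to the free energy. It concluded on one value for the barrier in free energy. The forecaster judged that a stabilised radical and moderate exothermicity would give a long forming bond and a transition state slightly later than for simple alkyl radicals.

Now for the calculation. OrbMol v2 (a neural network potential) yielded the structures and energies. Barriers start from the two partners' complex, in gas-phase free energy (1 atm, 298 K, Grimme's treatment of low modes).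

How high, then? The climb comes to a barrier of 12.7 kcal/mol, and the blind guess of 12.0 kcal/mol for the barrier came out 0.7 kcal/mol too low. For the step as a whole there is a reaction energy of -7.2 kcal/mol, between the path's two minima. Only one starting arrangement and conformer of the partners was followed.

Next, look at the bond drawn double in the acrylonitrile. The calculation returns C3-C8 of length 1.33 Å at the path's start, then C3-C8 at 1.37 Å in the transition state and C3-C8 at 1.49 Å at the path's product end. The ring bond at the radical carbon shows a C4-C1 separation of 1.40 Å at the start of the path, then C4-C1 at 1.44 Å at the saddle and C4-C1 at 1.52 Å at the product end of the path.

That leaves the new bond, the second part of your question. It comes out with a C4-C3 length of 1.56 Å at the path's end. At the centre of the question there is C4-C3 at 2.17 Å in the transition structure, and the guess of 2.27 Å for C4-C3 proved 0.10 Å too long. The potential was built to copy ωB97M-V/def2-TZVPD.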